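I start at the cyano end of `N#C[c:1]1cc([N+](=O)[O-])c[cH:3][c:6]1-[n:4]1[cH:5]nc2c(N)nc[n:7][c:8]21`, compound P. The cyano group leads me onto a benzene ring that also holds a nitro group. One step round that ring I reach C6. There the ring meets N4 of a fused pair of rings, an imidazole joined to a pyrimidine with an amino group. N4-C6 is the bond I watch.

The source of geometries and energies is the neural network potential OrbMol v2. I note what flanks the bond before anything else. Next to the axis of compound P, C1 bears a cyano group, C3 bears a hydrogen, C8 belongs to a fused ring and C5 bears a hydrogen. In the flat form of compound P C8 lines up with C3, and C5 with C1.

Now I turn to `CC[C@@](O)(c1cn(Cc2c[cH:11][c:9]3c(c2)nc(C(N)=O)[cH:10][c:15]3-[c:16]2[cH:12]cc(Cl)c[c:13]2F)nn1)C(F)(F)F`, compound Q. I enter at its ethyl end. A carbon with a hydroxyl and a trifluoromethyl group comes next, then a triazole, then a methylene link. That link takes me to a quinoline with a carboxamide on its pyridine ring. At C15 of the quinoline, a chlorine-bearing benzene ring joins through C16. C15-C16 is the bond I watch here. Around C15-C16 of compound Q, C13 bears a fluorine, C12 bears a hydrogen, C9 belongs to a fused ring and C10 bears a hydrogen. Going through the plane brings C9 of compound Q past C12 and C10 past C13.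

The last drawing is `C=C[CH2:18][n:25]1c(=O)o[c:19](-[c:23]2c[nH]c3ccccc32)[c:22]1-[c:24]1[cH:20][nH]c2cccc[c:21]21`, compound R. I begin at its vinyl end and walk into an oxazolone ring at N25. Going round that ring I meet its carbonyl, its oxygen, C19, and then C22. An indole joins C22 through C24, and C22-C24 is the bond I watch. Around C22-C24 of compound R, C19 bears an aryl ring, N25 bears a methylene carbon, C20 bears a hydrogen and C21 belongs to a fused ring. In the flat form of compound R N25 lines up with C20, and C19 with C21.

The step, each time, is the passage of two joined aromatic rings through one plane. How do the three barriers rank? The potential was trained to reproduce ωB97M-V/def2-TZVPD. I take the molecules in the order I drew them. Barriers are measured from the starting minimum and given as gas-phase electronic energy.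

I find a barrier of 2.9 kcal/mol for compound P. The twist about N4-C6 of compound P reads 0° at the transition state, against about 40° in the first minimum and about 40° in the second minimum. Where C8 of compound P passes C3, the nearest approach is N7···H3 at 2.08 Å.

I then read a saddle point 15.4 kcal/mol above the start for compound Q. At the transition state the angle between the two ring planes of compound Q comes to 10°; it is about 60° in the first minimum and about 60° in the second minimum. Where C9 of compound Q passes C12, H11···H12 closes to 1.63 Å at the transition state.

Finally I note a climb of 9.8 kcal/mol to the saddle point for compound R. One starting conformer of each molecule was followed. At the transition state the angle between the two ring planes of compound R comes to 2°; it is about 50° in the first minimum and about 55° in the second minimum. A turn about C19-C23 of compound R comes with the motion. Where N25 of compound R passes C20, the nearest approach is H18···H20 at 2.03 Å.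

I check each end against its start. End minus start of compound P is 0.0 kcal/mol, too little to call one the lower. End minus start of compound Q comes to 0.2 kcal/mol, and the two count as level. The second minimum of compound R sits 1.3 kcal/mol above the first.

The barriers rise in the order compound P, compound R, compound Q. I write that line down. These are different molecules, so a gap in barrier need not come from the axis alone. My walk along the three drawings ends here. One saddle point was located for each molecule, and no further one was sought.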